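`Cc1[n:6][c:3]2c(c([nH]1)=O)c([n:1][n:7]2-[c:4]1[c:5](Cl)ccc([cH:2]1)F)SC` is compound P. Begin at the methylthio group. Its sulfur sits on a pyrazole carbon, and from there the walk enters the fused pyrimidinone, passing a carbonyl, a ring nitrogen with its hydrogen, a carbon with a methyl group, and then N6, which joins C3. C3 is bonded to N7, and N7 holds the aryl ring through N7-C4, the bond that turns. Out on that aryl ring, a fluorine sits on the carbon past C2. Of the four atoms beside the axis of compound P, C3 belongs to a fused ring, N1 is bare, C5 bears a chlorine and C2 bears a hydrogen. Energies and coordinates come from OrbMol v2 (a neural network potential).

`C1[C@@H](c2[c:11]([n:12]([n:15]c2C)-[c:14]2[cH:9]ccc[c:10]2Cl)[NH:16]C(C(O)=O)=C1)C(O)=O` is compound Q. Begin this time at the methyl group on the pyrazole carbon and step into the fused azepine ring. That ring holds a carboxylic acid on a stereocentre, then a ring alkene, then a second carboxylic acid on the alkene carbon beside the ring nitrogen. That nitrogen carries H16 and joins C11, and C11 leads to N12, which holds the aryl ring through N12-C14. Next to the axis of compound Q, C11 belongs to a fused ring, N15 is bare, C10 bears a chlorine and C9 bears a hydrogen. In each the step is the passage of two joined aromatic rings through one plane.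

`c1(C)[nH]c(c2[c:20]([n:19]1)[n:18](-[c:23]1[c:22](cc(c[c:17]1Cl)Cl)[Cl:21])[n:24]c2C(F)(F)F)=O` is compound R. Begin at the methyl group on the pyrimidinone carbon, which lies between the ring nitrogen with its hydrogen and N19. N19 joins C20, the fusion carbon bonded to N18. Across the pyrazole, a trifluoromethyl group sits on the carbon bonded to N24. N18 holds the aryl ring through N18-C23, and a further chlorine sits on the ring carbon opposite C23. Of the four atoms beside the axis of compound R, C20 belongs to a fused ring, N24 is bare, C17 bears a chlorine and C22 bears a chlorine.

How do these barriers rank?

Take compound P first. Going through the plane brings C3 of compound P past C2 and N1 past C5. The twist of one ring against the other of compound P moves from about 60° through 0° at the saddle point to about 60°. On the edge where C3 of compound P faces C2, the closest contact at the saddle point is N6···H2 at 2.10 Å. Values are gas-phase electronic energy, counted from the starting form. The crossing costs a 5.9 kcal/mol barrier for compound P. A single starting conformer stands behind each barrier. End minus start of compound P comes to 0.0 kcal/mol, and the two count as level. The potential aims to copy ωB97M-V with def2-TZVPD.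

Compound Q next. In the flat form of compound Q C11 lines up with C9, and N15 with C10. The twist about N12-C14 of compound Q reads 8° at the saddle, against about 70° in the form it leaves and about 70° in the form it reaches. On the edge where C11 of compound Q faces C9, the closest contact at the transition state is H16···H9 at 1.72 Å. The path crosses a saddle point 15.0 kcal/mol above the start for compound Q. The end of compound Q lies at 0.2 kcal/mol against the start, which counts as level. Each molecule has a single computed transition state here, and others may exist.

Now compound R. At the saddle point C20 of compound R faces C22 and N24 faces C17. The twist about N18-C23 of compound R is about 80° in the form it leaves, 5° in the transition structure and about 85° in the form it reaches. On the edge where C20 of compound R faces C22, the closest contact at the transition state is N19···Cl21 at 2.80 Å. This last path passes over a saddle point 29.5 kcal/mol above the start for compound R. End minus start of compound R is 0.0 kcal/mol, too little to call one the lower. From the lowest barrier to the highest the order is compound P, compound Q, compound R.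

Compounds P and R share a pyrazole fused to a pyrimidinone, while compound Q carries a fused azepine with its acid groups. These are different molecules, so a gap in barrier need not come from the axis alone.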